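The question is what happens to the barrier and the transition state of the reaction `FC(F)(F)[C:4]([CH:3]=[C:8]=[O:7])=[O:10].C[C:5]#[CH:9]>>C[c:5]1[o:10][c:4](C(F)(F)F)[cH:3][c:8](=[O:7])[cH:9]1` when the methyl group on C5 is replaced by a trifluoromethyl group.

The answer starts from the drawings. The ketene `FC(F)(F)[C:4]([CH:3]=[C:8]=[O:7])=[O:10]` is common to both members. It has a trifluoromethyl group on C4, the carbonyl carbon that holds O10, and C3 links C4 to the ketene carbon C8, which holds O7. The alkyne `C[C:5]#[CH:9]` has a hydrogen on C9 and the methyl group on C5. In the second member the alkyne is `FC(F)(F)[C:5]#[CH:9]`. The bonds that form are O10-C5 and C8-C9. The varied group therefore sits directly on an atom that takes a new bond, and next to C9, the atom that takes the other. The product `Cc1cc(=O)cc(C(F)(F)F)o1` has a six-membered ring.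

The forecaster reasoned that the carbonyl, the ketene and the trifluoromethyl group on C4 make the four-atom unit strongly electron-poor. It reasoned that such a unit would react best with an alkyne able to push density toward it. The methyl group should make the alkyne mildly electron-rich, and it should polarise the triple bond toward C9. Push and pull would then be matched at both new bonds. A trifluoromethyl group on C5 would make the alkyne electron-poor, and it would reverse that polarisation. Two electron-poor molecules would then have to combine. The forecaster expected the methyl member to have the lower barrier, by a margin typical of swapping a donating group for a strongly withdrawing one.

Barriers are counted from the separated molecules; unless something else is named they are given in electronic energy, in the gas phase, at ωB97M-V/def2-TZVP//B3LYP-D3(BJ)/def2-SVP. On the direction of the comparison, the blind forecast that the methyl member would have the lower barrier holds: the barrier in electronic energy above the separated molecules at ωB97M-V/def2-TZVP//B3LYP-D3(BJ)/def2-SVP in the gas phase for the trifluoromethyl member, 22.8 kcal/mol, is higher than that for the methyl member, 17.4 kcal/mol. The blind forecast of 5.0 kcal/mol for the gap by which the methyl member would lie below the other, both barriers taken in electronic energy above the separated molecules at ωB97M-V/def2-TZVP//B3LYP-D3(BJ)/def2-SVP in the gas phase, came out 0.4 kcal/mol too small, which counts as a hit. In going from methyl to trifluoromethyl on C5, the barrier in electronic energy above the separated molecules at ωB97M-V/def2-TZVP//B3LYP-D3(BJ)/def2-SVP in the gas phase of the trifluoromethyl member lies 5.4 kcal/mol above that of the methyl member. For comparison, the barrier in electronic energy above the separated molecules at B3LYP-D3(BJ)/def2-SVP in the gas phase for the trifluoromethyl member, 14.8 kcal/mol, is higher than that for the methyl member, 9.8 kcal/mol.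

Now the transition states. The varied group stands on C5. The bond to ask about next is O10-C5. Here O10-C5 at the transition state of the methyl member, 2.39 Å, is longer than that bond at the transition state of the trifluoromethyl member, 2.12 Å. The bond orders are of Wiberg's kind, in the IAO basis, at B3LYP-D3(BJ)/def2-SVP. Measured that way, the share of its change in bond order that O10-C5 has made at the transition state of the trifluoromethyl member, 19%, is larger than that at the transition state of the methyl member, 10%.

The other new bond is C8-C9, and C8-C9 at the transition state of the trifluoromethyl member, 2.14 Å, is longer than that bond at the transition state of the methyl member, 1.96 Å. In bond order, the share of its change in bond order that C8-C9 has made at the transition state of the methyl member, 38%, is larger than that at the transition state of the trifluoromethyl member, 28%. Within the methyl member, C8-C9 is further along than O10-C5 at the transition state of the methyl member. As for the position on the path, the transition state is early in both members. Where the step ends, the reaction energy in electronic energy between the separate, relaxed molecules of the two sides at ωB97M-V/def2-TZVP//B3LYP-D3(BJ)/def2-SVP in the gas phase for the methyl member, -58.6 kcal/mol, and that for the trifluoromethyl member, -58.3 kcal/mol, are about the same.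

How does the barrier go with the O10-C5 distance at the transition state in this pair?

In this pair the lower barrier in electronic energy above the separated molecules at ωB97M-V/def2-TZVP//B3LYP-D3(BJ)/def2-SVP in the gas phase goes with the longer O10-C5 distance at the transition state.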